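`CC(=O)[c:9]1nc[cH:3][n:5][n:6]1.CCOC(=O)C[C:7]#[CH:8]`

The bonds to make are C9-C8 and C3-C7, the bonds to break are C9-N6 and N5-C3, and the reaction as drawn is `CC(=O)[c:9]1nc[cH:3][n:5][n:6]1.CCOC(=O)C[C:7]#[CH:8]>>CCOC(=O)C[c:7]1[cH:3]cn[c:9](C(C)=O)[cH:8]1.[N:5]#[N:6]`. Start with the two partners. The triazine `CC(=O)[c:9]1nc[cH:3][n:5][n:6]1` is a six-membered ring with three nitrogens. An acetyl group stands on C9. In that ring C9 is bonded to N6, N6 to N5, and N5 to C3. The alkyne `[CH:8]#[C:7]CC(=O)OCC` has its triple bond between C7 and C8; C8 carries a hydrogen, and C7 carries a methylene group that leads to the ethyl ester. The drawing joins C9 to C8 and C3 to C7. The ring in `CCOC(=O)C[c:7]1[cH:3]cn[c:9](C(C)=O)[cH:8]1` is again six-membered. It holds C9, C8, C7 and C3 with the other two ring atoms of the triazine, one carbon and one nitrogen. N5 and N6 leave as `N#N`. The acetyl group stays on C9 and the ester chain stays on C7. The drawing leaves open how high the climb is and in what order these four bonds change.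

As drawn, from left to right, this step is a Diels-Alder reaction of a triazine or pyridazine with an alkyne in which dinitrogen leaves in the same kinetic step. From the saddle point the path followed at this level leads down to the aromatic ring and dinitrogen and passes the bicyclic adduct's geometry without stopping at a minimum.

For everything that comes next, the level is B3LYP-D3(BJ)/def2-SVP in the gas phase, the energies are given in electronic energy and a barrier is counted from the complex of the two partners, unless something else is named. Charges are IAO charges and bond orders are Wiberg bond orders in the IAO basis. Look at the ring carbons C9 and C3 and at the alkyne carbons C8 and C7. 2% into the stretch of the path in which the bonds change, the electronic energy at B3LYP-D3(BJ)/def2-SVP in the gas phase stands at 17.3 kcal/mol above the complex of the two partners; C9-C8 is 2.38 Å long (bond order 0.12), C3-C7 is 2.60 Å long (0.08), C9-N6 is 1.35 Å long (1.36), N5-C3 is 1.34 Å long (1.43).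

Where does the transition state lie? The transition state comes at 18% of the stretch of the path in which the bonds change. The climb to it comes out as a barrier of 24.9 kcal/mol at B3LYP-D3(BJ)/def2-SVP in the gas phase, in electronic energy, above the complex of the two partners, set beside a barrier of 26.6 kcal/mol at ωB97M-V/def2-TZVP//B3LYP-D3(BJ)/def2-SVP in the gas phase, in electronic energy, above the complex of the two partners. How far have the bonds come at that saddle point? Early or late is judged here by the bond orders: on average the four forming and breaking bonds have come 20% of their way at the transition state (early under 40%, late over 60%), which makes it early; the place on the way, in per cent of the stretch, is a second measure. And C3-C7 against C9-N6 at the same place? At the transition state, C3-C7 and C9-N6 are about equally far along.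

Do the bonds change together or one after the other? Along the path C9-N6 lags behind C9-C8, and along the path C3-C7 changes before N5-C3. Where along the stretch does each bond reach the midpoint of its change? C9-C8 reaches half of its change at 29% of the stretch of the path in which the bonds change, and C3-C7 reaches half of its change at 36% of that stretch. C9-N6 reaches half of its change at 63% of that stretch, and N5-C3 reaches half of its change at 66% of that stretch. The path runs in two stages through a single transition state, with no minimum between them.

Now look at C9-N6 and N5-C3, the ring bonds that hold N5 and N6 to the carbons. 99% into the stretch of the path in which the bonds change, the electronic energy at B3LYP-D3(BJ)/def2-SVP in the gas phase stands at 70.2 kcal/mol below the complex of the two partners; C9-C8 is 1.42 Å long (bond order 1.31), C3-C7 is 1.41 Å long (1.33), C9-N6 is 2.32 Å long (0.08), N5-C3 is 2.29 Å long (0.09). From the point at 99% of that stretch the energy has 30.2 kcal/mol yet to fall to the minimum at the product end of the path. For the step, the calculation gives a reaction energy of -100.4 kcal/mol at B3LYP-D3(BJ)/def2-SVP in the gas phase, in electronic energy, between the minima at the two ends of the path.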